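What does the transition state look like when these two molecules react, and how high is its barrier? The reaction as drawn is `C(c1n(c2c(ccnc2)n1)C)[N:3]1C[C@H]2[C@H](COc3ccccc3)[C@H]2C1.[CH2:9]([Br:1])c1ccc(F)cc1>>Cn1c(C[N@+:3]2([CH2:9]c3ccc(F)cc3)C[C@@H]3[C@@H](COc4ccccc4)[C@@H]3C2)nc2ccncc21.[Br-:1]`. The drawing shows a halide displacement at carbon by a tertiary amine.

The substrate holds a five-membered nitrogen ring fused to a three-membered carbon ring, and that three-membered ring carries a phenoxymethyl group. N3 is the nitrogen of the five-membered ring. Three carbons sit on N3: two ring methylene carbons and a methylene that links it to a fused bicyclic heteroarene carrying a methyl group. C9 is a benzylic methylene carbon between Br1 and a para-fluorophenyl ring. One bond forms, N3-C9, and one breaks, C9-Br1; the product has four carbons on a positively charged N3, beside bromide as a separate anion.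

How long are these two bonds at the saddle point, and what are their bond orders? The fluorobenzyl bromide has C9-Br1 measuring 1.96 Å at the path's reactant end. The saddle point shows lengths of 1.98 Å for N3-C9 and 2.58 Å for C9-Br1 in the transition state. The cation has an N3-C9 separation of 1.53 Å at the product end of the path. The charges and the Wiberg bond orders were taken from GFN2-xTB. The two bonds carry a bond order of 0.36 for N3-C9 at the saddle and a bond order of 0.44 for C9-Br1.

Which partner gives charge, and which takes it? The substrate has given up charge at the transition state, and the fluorobenzyl bromide has taken up charge at the saddle point.

How high does the barrier lie? As for the cost, gas-phase electronic energy is meant, measured from the two partners' complex, unless said otherwise. The source of both energies and geometries is a neural network potential, OrbMol v2. The calculation finds a 28.9 kcal/mol barrier for this step. The barrier is that of one starting conformer. The potential imitates ωB97M-V in def2-TZVPD.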